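On the left of `Fc1ccccc1CC[S@H+:7][SiH2-:5]>>Fc1ccccc1CC[S:7][SiH3:5]`, S7 carries three groups: H7, the silicon atom Si5 and a two-carbon chain that runs to a benzene ring with fluorine on the ring atom next to the chain. Formally S7 bears the positive charge and Si5 the negative one, and Si5 holds two hydrogens besides its bond to S7. On the right, S7 has two neighbours, the chain and Si5, and Si5 has three hydrogens, of which H7 is the one that has arrived from sulfur. The formal charges of the left side are gone there. Read from the drawing, Si5-H7 forms and S7-H7 breaks, while the chain, the ring and the fluorine stand unchanged on both sides.

The step drawn here, read from left to right, is a shift of a hydrogen from sulfur to silicon in the Lewis adduct of a silylene with a single thiol molecule, the second half of the insertion into the S-H bond, computed in the gas phase.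

Several questions are open before any energy enters. How high is the saddle point that carries H7 across? From which structure of the reactant does that height start? How far does the figure move when the same geometries are taken to other levels? And where does the path end, in energy?

The level is ωB97M-V/def2-TZVP//B3LYP-D3(BJ)/def2-SVP in the gas phase, the energies are given in electronic energy and a barrier is counted from the reactant at its lowest located minimum, unless something else is named. For the transfer of H7 from S7 to Si5, the calculation finds a 21.9 kcal/mol barrier at ωB97M-V/def2-TZVP//B3LYP-D3(BJ)/def2-SVP in the gas phase, in electronic energy, above the reactant at its lowest located minimum. The path itself has a minimum at its reactant end, and this minimum is a starting point of its own. Counted from there, the same saddle point presents an 18.1 kcal/mol barrier at ωB97M-V/def2-TZVP//B3LYP-D3(BJ)/def2-SVP in the gas phase, in electronic energy, above the minimum at the reactant end of the path.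

The level of theory is the next thing to vary, with the geometries held as they are. On the geometries optimised at B3LYP-D3(BJ)/def2-SVP, the saddle point's and those of the minima on both sides, the barrier in electronic energy above the reactant at its lowest located minimum in the gas phase comes to 18.9 kcal/mol at B3LYP-D3(BJ)/def2-SVP, 17.8 kcal/mol at B3LYP/6-31G(d), 18.3 kcal/mol at PBE0-D3(BJ)/def2-SVP, 20.4 kcal/mol at ωB97X-D/6-311+G(d,p) and 21.9 kcal/mol at ωB97M-V/def2-TZVP. How does each of these values stand against the level on which the geometries were optimised? In the first comparison, with B3LYP-D3(BJ)/def2-SVP as the reference, B3LYP/6-31G(d)//B3LYP-D3(BJ)/def2-SVP gives a barrier, counted from the reactant at its lowest located minimum, that is 1.1 kcal/mol lower, in electronic energy in the gas phase. In the second, with B3LYP-D3(BJ)/def2-SVP as the reference, PBE0-D3(BJ)/def2-SVP//B3LYP-D3(BJ)/def2-SVP moves the barrier, counted from the reactant at its lowest located minimum, by no more than 0.6 kcal/mol, in electronic energy in the gas phase: the two values count as about the same. In the third, with B3LYP-D3(BJ)/def2-SVP as the reference, ωB97X-D/6-311+G(d,p)//B3LYP-D3(BJ)/def2-SVP gives a barrier, counted from the reactant at its lowest located minimum, that is 1.5 kcal/mol higher, in electronic energy in the gas phase.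

Where does the step lead? In `Fc1ccccc1CCS[SiH3]` the hydrogen rests on silicon, and sulfur links the chain to the silyl group. The step has a -43.9 kcal/mol reaction energy at B3LYP-D3(BJ)/def2-SVP in the gas phase, in electronic energy, between the minima at the two ends of the path. The step also has a -45.5 kcal/mol reaction energy at ωB97M-V/def2-TZVP//B3LYP-D3(BJ)/def2-SVP in the gas phase, in electronic energy, between the minima at the two ends of the path.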